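`[BH3-:6][NH3+:2].N#CC/[N:8]=[CH:4]/c1ccccc1`

Bonds to keep straight for this step: H2-N8 forms and H6-C4 forms, while H2-N2 breaks and B6-H6 breaks. That makes two bonds made and two broken, all in the same step.

The partners are `[BH3-][NH3+]` and `N#CC/N=C/c1ccccc1`, with labels `[BH3-:6][NH3+:2]` and `N#CC/[N:8]=[CH:4]/c1ccccc1`. As drawn, B6 carries a formal negative charge and N2 a formal positive one. H6 sits on B6, H2 sits on N2. In the imine, N8 is doubly bonded to C4; C4 bears the phenyl ring, and N8 bears the methylene group that leads to the cyano group. One hydrogen goes from boron to carbon, the other from nitrogen to nitrogen. C4-N8 drops to a single bond in the amine `N#CCNCc1ccccc1`. What is left of the first partner is `BN`, drawn with neither formal charge.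

All stationary points, the saddle point and the minima on both sides of it, were optimised at B3LYP-D3(BJ)/def2-SVP. The remaining levels are single points on those structures.

Questions for later me: how high is the climb to the saddle point at the geometry's own level? What do the two single-point levels say for the same climb? Which way, and by how much, does each of them differ from the geometry's own level?

Convention before any energy: what follows is electronic energy at B3LYP-D3(BJ)/def2-SVP in the gas phase wherever nothing else is named, with each barrier counted from the separated molecules.

Barriers, basis set after basis set and then the second functional: on the geometries optimised at B3LYP-D3(BJ)/def2-SVP, the saddle point's and those of the minima on both sides, the barrier in electronic energy above the separated molecules in the gas phase comes to 4.4 kcal/mol at B3LYP-D3(BJ)/def2-SVP, 9.2 kcal/mol at B3LYP-D3(BJ)/def2-TZVP and 8.0 kcal/mol at M06-2X/6-311+G(d,p).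

Now the reaction energies. At the geometry's own level the calculation has a reaction energy in electronic energy between the separate, relaxed molecules of the two sides at B3LYP-D3(BJ)/def2-SVP in the gas phase that comes to -27.5 kcal/mol. The triple-zeta single points yield a reaction energy in electronic energy between the separate, relaxed molecules of the two sides at B3LYP-D3(BJ)/def2-TZVP//B3LYP-D3(BJ)/def2-SVP in the gas phase that comes to -26.8 kcal/mol. The third level comes with a reaction energy in electronic energy between the separate, relaxed molecules of the two sides at M06-2X/6-311+G(d,p)//B3LYP-D3(BJ)/def2-SVP in the gas phase that comes to -31.3 kcal/mol.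

Finally the shifts of the barrier, same order of levels. For the second level, in electronic energy in the gas phase, the change from B3LYP-D3(BJ)/def2-SVP to B3LYP-D3(BJ)/def2-TZVP//B3LYP-D3(BJ)/def2-SVP raises the barrier, counted from the separated molecules, by 4.8 kcal/mol. For the third, in electronic energy in the gas phase, the change from B3LYP-D3(BJ)/def2-SVP to M06-2X/6-311+G(d,p)//B3LYP-D3(BJ)/def2-SVP raises the barrier, counted from the separated molecules, by 3.6 kcal/mol.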